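I start with one pair of molecules, `C[C:9](C)=[N+:4]=[N-:1]` and `c1cc(C[C:7]#[CH:8])co1`, and two ways of joining them.

C9 is the diazo carbon with its two methyl groups. N4 is the central nitrogen and N1 the terminal one. On the alkyne, C7 bears the methylene link to the furan ring, and C8 is the terminal carbon with its hydrogen. So each molecule offers two reacting ends: C9 and N1 on one side, C7 and C8 on the other. These ends can pair in two ways.

One pairing joins C9 to the substituted alkyne carbon: `C[C:9](C)=[N+:4]=[N-:1].c1cc(C[C:7]#[CH:8])co1>>C[C:9]1(C)[N:4]=[N:1][CH:8]=[C:7]1Cc1ccoc1`. C9-C7 forms and N1-C8 forms. I call this the substituted carbon at carbon path. The other pairing joins N1 to that same alkyne carbon: `C[C:9](C)=[N+:4]=[N-:1].c1cc(C[C:7]#[CH:8])co1>>C[C:9]1(C)[N:4]=[N:1][C:7](Cc2ccoc2)=[CH:8]1`. C9-C8 forms and N1-C7 forms. I call this the substituted carbon at nitrogen path. Each product has a ring of five atoms: C9, N4, N1 and the two alkyne carbons. In both products C9-N4 drops to a single bond and C7-C8 drops to a double bond. The methylene link and the furan ring stay as they are. The only difference is the place of the side chain in the new ring.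

Two things stay open. How high is the barrier on each path? And in what do the two transition states differ?

I need a measure for the new bonds. Bond orders are Wiberg bond orders in the IAO basis, at B3LYP-D3(BJ)/def2-SVP.

I take the substituted carbon at carbon path. At its transition state the reacting atoms form a ring of five atoms. How far has each new bond come there? C9-C7 stands at 27% of its change in bond order at the transition state of the substituted carbon at carbon path, and N1-C8 stands at 23% of its change in bond order.

Now the substituted carbon at nitrogen path. Its transition state also has a ring of five reacting atoms, with the two alkyne carbons swapped. I ask the same thing of its two new bonds. C9-C8 stands at 28% of its change in bond order at the transition state of the substituted carbon at nitrogen path, and N1-C7 stands at 20% of its change in bond order.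

Energies are next. The setting, unless another is named: electronic energy, ωB97M-V/def2-TZVP//B3LYP-D3(BJ)/def2-SVP, the gas phase; a barrier is measured from the separated molecules.

I set the two saddle points side by side. From the substituted carbon at carbon path to the substituted carbon at nitrogen path the barrier in electronic energy above the separated molecules at ωB97M-V/def2-TZVP//B3LYP-D3(BJ)/def2-SVP in the gas phase goes down by 1.9 kcal/mol, from 13.7 kcal/mol to 11.8 kcal/mol. For the fork itself, the substituted carbon at nitrogen path is favoured over the substituted carbon at carbon path, of the paths computed.

That leaves the second question, and I take it in parts. Where on its path does each saddle point stand? The transition state is early in both paths.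

How much bond making has each one done on average? The mean share of their change in bond order that the two forming bonds have made at the transition state of the substituted carbon at carbon path, 25%, and that at the transition state of the substituted carbon at nitrogen path, 24%, are about the same.

How evenly do the two new bonds grow on each path? The synchronicity at the transition state of the substituted carbon at nitrogen path, 0.84, is smaller than that at the transition state of the substituted carbon at carbon path, 0.93.

Now I look at the two rings at the end of the paths. The reaction energy in electronic energy between the separate, relaxed molecules of the two sides at ωB97M-V/def2-TZVP//B3LYP-D3(BJ)/def2-SVP in the gas phase on the substituted carbon at carbon path, -61.1 kcal/mol, and that on the substituted carbon at nitrogen path, -62.1 kcal/mol, are about the same.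

Last, I look at the same two saddle points again: the barrier in electronic energy above the separated molecules at B3LYP-D3(BJ)/def2-SVP in the gas phase on the substituted carbon at carbon path, 10.7 kcal/mol, is higher than that on the substituted carbon at nitrogen path, 9.0 kcal/mol.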